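Which bonds have to be made and which broken between the labelled atoms? Put the reaction in front of you and read them off: `CCOC(=O)[C:6]1=[CH:1][C@H:4](C)[N:5]=[N:3][CH2:8]1>>CCOC(=O)[C:6](/[CH:1]=[CH:4]/C)=[CH2:8].[N:5]#[N:3]`. As drawn, from left to right, this step is a retro-Diels-Alder loss of dinitrogen from a 3,6-dihydropyridazine to a diene.

Take the reactant on its own: `CCOC(=O)[C:6]1=[CH:1][C@H:4](C)[N:5]=[N:3][CH2:8]1`. Walk round its ring and you count six atoms: C6, C1, C4, N5, N3, C8, and back to C6. Four are carbons and two are nitrogens, and the nitrogens sit side by side. Which bonds break? Two: C4-N5 on one side of the nitrogen pair and C8-N3 on the other. Each joins a ring carbon to a ring nitrogen. With those two gone the ring is open, and the nitrogens leave as a molecule of their own, `[N:5]#[N:3]`. Does a bond form between atoms that were apart? No: every other bond that changes links atoms already bonded in the reactant. N3-N5, drawn as a double bond in the ring, becomes the triple bond of dinitrogen. C4-C1 rises to a double bond. C6-C8 rises to a double bond. C1-C6, the double bond of the ring, drops to a single bond. Now read the carbon chain that remains: C8, C6, C1, C4, in that order, and there you have the diene `CCOC(=O)[C:6](/[CH:1]=[CH:4]/C)=[CH2:8]`.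

What do the reacting atoms carry? C4 bears a methyl group and one hydrogen, and it is the one stereocentre of the reactant as drawn. C8 is a methylene, with two hydrogens and no further group. C1 carries a single hydrogen. C6 has no hydrogen: it bears the ethyl ester group, attached through the carbonyl carbon. So the ester group stands next to C8, and the methyl group stands directly on C4. And where do these groups end up? In the diene the methyl group sits on C4 at one end, C8 is the bare methylene at the other end, and the ester group stays on the inner carbon C6. Across C1-C4 the diene is drawn trans, with the methyl group opposite C6.

Counted from the minimum at the reactant end of the path, the energies are electronic, at B3LYP-D3(BJ)/def2-SVP in the gas phase; how far a bond has come is measured by the share made of its change in Wiberg bond order from end to end of the path. The step has a barrier of 7.8 kcal/mol and a reaction energy of -30.5 kcal/mol. The saddle point has C4-N5 at 1.92 Å (bond order 0.52) and C8-N3 at 1.72 Å (bond order 0.67). At the saddle point the two breaking bonds have come 37% of their way on the mean; its class, 274 steps computed alike, has a median of 38%, with eight of ten from 35% to 41%: this step lies inside that span. Of these steps the half with a reaction energy of -31.5 kcal/mol or under has its saddle points at a median of 38%, the other half at 39%: within a point of each other: in this class the two halves do not part; this step is of the less downhill half. Over 87 classes computed alike the classes' saddle points lie at a median of 27% in the most downhill third of the classes, by their median reaction energies (-107.9 kcal/mol to -31.5 kcal/mol), of 39% in the middle third and of 51% in the third at the uphill end (-9.5 kcal/mol to +39.7 kcal/mol); this step's class, at -31.5 kcal/mol, stands in the first third; for related steps textbooks know this direction, the more downhill the earlier the saddle point, as the Hammond postulate. A next step of this step's class has 3 points to allow for around the class's median: eight of ten or more of its steps keep within that.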